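Let us start with what sits on the reacting atoms, and we draw the difluoromethyl member on the board: `C1C[N+:9]([O-:5])=[CH:2]C1.FC(F)[C:1]#[CH:7]>>FC(F)[C:1]1=[CH:7][O:5][N:9]2CCC[C@@H:2]21`. The nitrone `[O-:5][N+:9]1=[CH:2]CCC1` is the same in all four members. It is a ring of five atoms, with O5 on N9 and a double bond from N9 to C2. C2 carries one hydrogen and a methylene of the ring, N9 carries the formal positive charge, and O5 carries the formal negative one. The alkyne `[CH:7]#[C:1]C(F)F` has two different ends. C7 carries a hydrogen, and C1 carries the group that varies, here a carbon with two fluorines and one hydrogen.

Which bonds do we have to make? Two bonds form in every member, C2-C1 and O5-C7, and the reacting atoms C1, C7, O5, N9 and C2 form a ring of five atoms at the transition state. In the product `FC(F)[C:1]1=[CH:7][O:5][N:9]2CCC[C@H:2]12` that new ring is fused to the ring of the nitrone, and the two share C2 and N9. C2-N9 drops to a single bond, and C1-C7 is drawn triple in the alkyne and double in the product. The varied group ends up on a carbon of the new ring, one bond away from C2.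

Now the other three alkynes. The 1,3-dioxolan-2-yl member uses `[CH:7]#[C:1]C1OCCO1`, where the carbon bound to C1 stands in a ring of five atoms and bears two oxygens. The cyanomethyl member uses `[CH:7]#[C:1]CC#N`, where a methylene stands on C1 and the cyano group sits one carbon out. The oxazol-2-yl member uses `[CH:7]#[C:1]c1ncco1`, where the carbon bound to C1 also stands in a ring of five atoms, this one with two double bonds, and lies between an oxygen and a nitrogen. We can sort these on the board in two ways. By the carbon bound to C1, the difluoromethyl, 1,3-dioxolan-2-yl and oxazol-2-yl groups all carry two heteroatoms there, and the cyanomethyl group carries none. By shape as drawn, the 1,3-dioxolan-2-yl and oxazol-2-yl groups are rings, and the other two are open chains.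

What would one guess from these drawings alone? The forecaster reasoned that the barrier should go with how strongly and how directly each group would withdraw electrons from C1. The forecaster assumed that the size of the group next to C1 would add a secondary penalty. The forecaster argued that the oxazol-2-yl group should give the lowest barrier because an electron-poor ring would both withdraw and conjugate with the partly formed bond. The difluoromethyl group should come next, since its two fluorines would withdraw strongly by induction with no conjugation to offer. The forecaster judged that the methylene would dilute the pull of the cyano group, which would place the cyanomethyl group behind the difluoromethyl group. The 1,3-dioxolan-2-yl group should give the highest barrier, since it would withdraw only weakly and would be the largest group beside C1.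

Now we turn to the calculation, and for the energies we fix one convention: energies are given in electronic energy at ωB97M-V/def2-TZVP//B3LYP-D3(BJ)/def2-SVP in the gas phase and a barrier is counted from the complex of the two partners, unless something else is named. How high are the four barriers? The blind forecast that the barriers would rise in the order the oxazol-2-yl member, the difluoromethyl member, the cyanomethyl member and the 1,3-dioxolan-2-yl member does not hold: in rising order of the barrier in electronic energy above the complex of the two partners at ωB97M-V/def2-TZVP//B3LYP-D3(BJ)/def2-SVP in the gas phase: the difluoromethyl member, 14.0 kcal/mol; the oxazol-2-yl member, 15.1 kcal/mol; the 1,3-dioxolan-2-yl member, 17.4 kcal/mol; the cyanomethyl member, 19.6 kcal/mol. The four barriers span a range of 5.6 kcal/mol between the lowest and the highest value of the barrier in electronic energy above the complex of the two partners at ωB97M-V/def2-TZVP//B3LYP-D3(BJ)/def2-SVP in the gas phase in the series.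

What does the saddle point look like in each member? We start with the bonds, and we need one convention for them: the bond orders are of Wiberg's kind, in the IAO basis, at B3LYP-D3(BJ)/def2-SVP. The transition state is early in all four members. How far apart are the atoms of the two new bonds? At C2 and C1, in rising order of the length of C2-C1 at the transition state: the difluoromethyl member, 2.23 Å, and the cyanomethyl member, 2.25 Å, and the 1,3-dioxolan-2-yl member, 2.26 Å, about the same; the oxazol-2-yl member, 2.35 Å. At O5 and C7, in rising order of the length of O5-C7 at the transition state: the oxazol-2-yl member, 1.96 Å; the cyanomethyl member, 2.02 Å, and the 1,3-dioxolan-2-yl member, 2.03 Å, and the difluoromethyl member, 2.03 Å, about the same.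

Now we set the two new bonds against each other inside each member. At the transition state of the difluoromethyl member, C2-C1 and O5-C7 are about equally far along, and O5-C7 and C2-C1 are about equally far along at the transition state of the 1,3-dioxolan-2-yl member. C2-C1 and O5-C7 are about equally far along at the transition state of the cyanomethyl member. For the oxazol-2-yl member we write the two figures side by side: C2-C1 stands at 27% of its change in bond order at the transition state of the oxazol-2-yl member, and O5-C7 stands at 33% of its change in bond order.

Last we step back from the saddle point to the two ends of the path. In rising order of the reaction energy in electronic energy between the minima at the two ends of the path at ωB97M-V/def2-TZVP//B3LYP-D3(BJ)/def2-SVP in the gas phase: the difluoromethyl member, -49.2 kcal/mol, and the oxazol-2-yl member, -48.2 kcal/mol, about the same; the 1,3-dioxolan-2-yl member, -45.6 kcal/mol; the cyanomethyl member, -43.9 kcal/mol. Does the reaction energy go along with the barrier here? Among the four members, in every pair that differs in both, the lower barrier in electronic energy above the complex of the two partners at ωB97M-V/def2-TZVP//B3LYP-D3(BJ)/def2-SVP in the gas phase goes with the lower reaction energy between the minima at the two ends of the path; in one further pair the barrier differs though the reaction energy does not.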